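`C[N+:6](=[CH2:5])[C-:2](C#N)[CH:4]=[O:1]`

Both reactions keep the same working parts. N6 carries a methyl group, the methylene end C5 and the formal positive charge. C2, bonded to N6, carries a cyano group and the formal negative charge. C4 sits on C2 as a carbonyl carbon, with O1 on it. For the hydrogen member the whole step reads `C[N+:6](=[CH2:5])[C-:2](C#N)[CH:4]=[O:1]>>C[N:6]1[CH2:5][O:1][CH:4]=[C:2]1C#N`, and the other member makes the same bond changes. C5-O1 forms as the one new bond. C2-C4 rises to a double bond, N6-C5 drops to a single bond and C4-O1 drops to a single bond. The product in both cases is a five-membered ring.

The one change is the group on C4: a hydrogen in one starting material, `[CH2:5]=[N+:6](C)[C-:2](C#N)[CH:4]=[O:1]`, and a (trimethylsilyl)methyl group in the other, `[CH2:5]=[N+:6](C)[C-:2](C#N)[C:4](=[O:1])C[Si](C)(C)C`. That group reaches C4 through a methylene carbon, which holds the silicon with its three methyl groups. It sits on an atom that forms no new bond and breaks none. Yet C4 is an end of both C2-C4 and C4-O1, and it is the direct neighbour of O1.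

A chemist swapping this group has a few plain questions. Does it touch the barrier, and in which direction? Does the charge on O1 shift at the transition state? What happens at the new bond? Where does the step end?

What follows is electronic energy at ωB97M-V/def2-TZVP on geometries from B3LYP-D3(BJ)/def2-SVP in the gas phase wherever nothing else is named, with each barrier counted from the reactant at its lowest located minimum. On the barrier, from the hydrogen member to the (trimethylsilyl)methyl member the barrier in electronic energy above the reactant at its lowest located minimum at ωB97M-V/def2-TZVP//B3LYP-D3(BJ)/def2-SVP in the gas phase goes down by 1.3 kcal/mol, from 8.6 kcal/mol to 7.3 kcal/mol.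

Now the transition states, one atom and one bond at a time. The bond orders are of Wiberg's kind, in the IAO basis and the charges are IAO charges, at B3LYP-D3(BJ)/def2-SVP. O1 is the reacting atom beside the changed group, and the place to start. In the calculation, the charge on O1 at the transition state of the (trimethylsilyl)methyl member, -0.45 e, is more negative than that at the transition state of the hydrogen member, -0.42 e. Next come the new bond itself and the carbon at its other end. The two members are about the same in the C5-O1 distance and the charge on C5, all at the transition state. As for the place of the saddle point on the path, the transition state is early in both members.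

The two rings at the end of the step are `CN1COC=C1C#N` and `CN1COC(C[Si](C)(C)C)=C1C#N`. The reaction energy in electronic energy between the separate, relaxed molecules of the two sides at ωB97M-V/def2-TZVP//B3LYP-D3(BJ)/def2-SVP in the gas phase for the (trimethylsilyl)methyl member, -9.1 kcal/mol, is lower than that for the hydrogen member, -7.3 kcal/mol.

One last look at the barrier: the barrier in electronic energy above the reactant at its lowest located minimum at B3LYP-D3(BJ)/def2-SVP in the gas phase for the hydrogen member, 11.1 kcal/mol, is higher than that for the (trimethylsilyl)methyl member, 9.1 kcal/mol.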